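Start with what you can read straight off the drawing, the groups on and next to the reacting atoms, here in `COC(=O)c1ccc([C-:2]([CH:5]=[CH2:4])[N+:7]#[C:3]C)cc1>>COC(=O)c1ccc([C:2]2=[CH:5][CH2:4][C:3](C)=[N:7]2)cc1`. What does C2 carry? Three things: a benzene ring, whose opposite position holds a methyl ester group, then the vinyl group, and the nitrogen N7. C2 also bears the formal negative charge of the reactant, and N7 bears the formal positive one. What sits on the other side of N7? That is C3, joined to it by a triple bond and carrying a methyl group. And the vinyl group? Its inner carbon C5 bears one hydrogen and is bonded to C2; its outer carbon C4 is a methylene end with two hydrogens. The step drawn here, read from left to right, is a 1,5-electrocyclisation of a C-vinyl nitrile ylide.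

Now walk along the reacting atoms in order: C4, C5, C2, N7, C3. You have five atoms in a row, with C4 and C3 at the two ends. What happens between those ends? The new bond C3-C4 forms, and it joins them, so a ring closes. Count that ring in the product: C2, C5, C4, C3 and N7, five members, four of them carbon and one nitrogen.

Which other bonds change as drawn? C2-C5 rises to a double bond. C5-C4 drops to a single bond. C3-N7 goes from the triple bond of the reactant to the double bond of the product. C2-N7 is drawn single on both sides. Does anything break? As drawn, no bond between these atoms is lost, and the product carries no formal charges.

Where have the groups gone? The benzene ring with its ester group stays on C2, now a ring carbon with a double bond to C5. The methyl group stays on C3, now a ring carbon with a double bond to N7. C5 keeps its one hydrogen, and C4 is a methylene group of the ring, lying between C5 and C3. No bond of the ester group changes.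

A bond's progress is the share made of its change in Wiberg bond order from end to end of the path; the energies, electronic, in the gas phase, at B3LYP-D3(BJ)/def2-SVP, count from the minimum at the reactant end of the path. 11.6 kcal/mol up to the saddle point, -42.3 kcal/mol from end to end of the path. The saddle point has C3-C4 at 2.42 Å (bond order 0.30). The 66 steps of its class, computed alike, have a median of 25% for how far the forming bond has come at the saddle point, and eight of ten lie between 24% and 25%; here it is 25%: this step lies at the upper edge of that span, within a point of its end. Up to a reaction energy of -42.9 kcal/mol, their median, these steps make up the more downhill half, with saddle points at a median of 24%; the other half at 25%: within a point of each other: in this class the two halves do not part; this step is of the less downhill half. The 154 classes computed alike, cut in three by their median reaction energies: in the most downhill third (-108.0 kcal/mol to -35.0 kcal/mol) the classes' saddle points lie at a median of 26%, in the middle third at 39%, in the third at the uphill end (-10.0 kcal/mol to +38.3 kcal/mol) at 51%; this step's class, at -42.9 kcal/mol, is of the first third; for related steps textbooks know this direction, the more downhill the earlier the saddle point, as the Hammond postulate. Eight of ten or more of the steps of this step's class keep within one point of its median; allow for as much on a next step of the class. B3LYP-D3(BJ)/def2-SVP puts this step's reaction energy too high: on the same geometries ωB97M-V/def2-TZVP gives -51.8 kcal/mol. At ωB97M-V/def2-TZVP the median reaction energy for this step's class would be about -51 kcal/mol in place of -42.9 kcal/mol.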